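What could a forecaster working from the drawing alone have in hand? It could see the structures, the bonds that change, the level, the medium and what was asked; it could see no number of the calculation. The step as drawn is `CC(C)O/[CH:3]=[CH:4]/[CH2:5][B:2](F)F>>CC(C)O[C@H:3]([CH:4]=[CH2:5])[B:2](F)F`. As drawn, from left to right, this step is a 1,3-borotropic shift of an allylboron compound.

On the left, the isopropoxy oxygen stands on C3, C3 is doubly bonded to C4, and C4 is joined to the methylene carbon C5, which carries B2 with its two fluorines. On the right, B2 is bonded to C3, which keeps the oxygen, and C4 and C5 make up a terminal vinyl group. B2-C3 forms and B2-C5 breaks. C5-C4 rises to a double bond, and C4-C3 drops to a single bond.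

From these structures the forecaster pictured a cyclic shift across the allyl unit. The forecaster thought that the empty p orbital on boron would bridge C3 and C5 at the transition state, with both boron-carbon bonds partial and both long. The forecaster reasoned that the fluorines would donate lone-pair density into that orbital. That donation should dull the electrophilicity of boron and weaken the bridging, and it should raise the barrier above that of an allyl borane with alkyl groups on boron. The forecaster argued that the isopropoxy group would stabilise the reactant through conjugation with the alkene. In the product that conjugation would be gone, and the forecaster judged the compensation from a boron next to oxygen to be weak. The forecaster concluded that the step would be uphill and that the transition state would be late. The forming B2-C3 bond was thus expected to be somewhat shorter than the breaking B2-C5 bond. The forecaster judged that the fluorines and the uphill character would both add to the barrier.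

In the calculation, along the path the bonds change in one stage. Start from the bond that must break: the optimised structure has a B2-C5 distance of 1.56 Å at the reactant end of the path. The transition state then has a B2-C5 distance of 1.90 Å at the transition state. The forecast of 2.30 Å for B2-C5 is 0.40 Å longer than the calculated value. Turning to the bond that must form, the same structure has a B2-C3 distance of 1.77 Å. The forecast of 2.10 Å for B2-C3 is 0.33 Å longer than the calculated value. The path ends with a B2-C3 distance of 1.58 Å at the product end of the path.

Charges are IAO charges and bond orders are Wiberg bond orders in the IAO basis, at B3LYP-D3(BJ)/def2-SVP. The two boron-carbon contacts stand at B2-C3 with a bond order of 0.58 at the transition state and B2-C5 with a bond order of 0.49. Within the carbon chain the calculation has C5-C4 with a bond order of 1.33 and C4-C3 with a bond order of 1.19. B2-C3 has made 61% of its change in bond order, and B2-C5 has made 51% of its change in bond order. The two forming and breaking bonds have made 56% of their change in bond order on average, with a synchronicity of 0.91 at the transition state. As to where the transition state lies along the path, the blind forecast that the transition state would be late does not hold: this is a central transition state.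

The charges can be read atom by atom. Boron carries 0.73 e on B2 at the reactant end of the path and then 0.64 e on B2 at the transition state. C5 has -0.44 e on C5 at the reactant end of the path and then -0.35 e on C5 at the transition state. C3 has 0.06 e on C3 at the reactant end of the path and then -0.03 e on C3 at the transition state.

The energies come next. The setting, unless another is named: electronic energy, M06-2X/def2-TZVP//B3LYP-D3(BJ)/def2-SVP, the gas phase, with a barrier measured from the reactant at its lowest located minimum. For the whole step the calculation arrives at a reaction energy that comes to 9.8 kcal/mol between the reactant and the product, each at its lowest located minimum, in electronic energy at M06-2X/def2-TZVP//B3LYP-D3(BJ)/def2-SVP in the gas phase. The height of the climb is the remaining question. On the geometries optimised at B3LYP-D3(BJ)/def2-SVP, the saddle point's and those of the minima on both sides, the barrier in electronic energy above the reactant at its lowest located minimum in the gas phase comes to 36.7 kcal/mol at B3LYP-D3(BJ)/def2-SVP, 34.2 kcal/mol at M06-2X/6-31G(d), 32.6 kcal/mol at PBE0-D3(BJ)/def2-SVP, 35.8 kcal/mol at PBE0-D3(BJ)/def2-TZVP and 35.9 kcal/mol at M06-2X/def2-TZVP. The blind forecast of 24.0 kcal/mol for the barrier in electronic energy above the reactant at its lowest located minimum at M06-2X/def2-TZVP//B3LYP-D3(BJ)/def2-SVP in the gas phase lies 11.9 kcal/mol under the calculated value.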